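Which of the two orientations in which the azide `N#Cc1ccc(N=[N+]=[N-])cc1` can add across the double bond of the alkene `C/C=C\CC#N` comes with the lower barrier, and by how much?

With labels, the azide is `N#Cc1ccc([N:9]=[N+:7]=[N-:3])cc1`. N9 carries the aryl ring, whose para position holds a cyano group. N7 is the central nitrogen with the formal positive charge, and N3 is the bare terminal nitrogen with the formal negative charge. With labels, the alkene is `C/[CH:5]=[CH:2]\CC#N`. Its double bond C2-C5 is drawn cis and each of its carbons carries one hydrogen. C5 bears a methyl group, and C2 bears a cyanomethyl group, a methylene end that holds a second cyano group.

The two ends of the azide must bond to the two ends of the alkene, so a five-membered ring closes, and there are two ways to pair the ends. On path 2, N9-C2 and N3-C5 form and the product is `C[C@@H:5]1[N:3]=[N:7][N:9](c2ccc(C#N)cc2)[C@@H:2]1CC#N`, with the cyanomethyl group on the carbon next to the aryl-bearing nitrogen. On path 1, N9-C5 and N3-C2 form and the product is `C[C@H:5]1[C@@H:2](CC#N)[N:3]=[N:7][N:9]1c1ccc(C#N)cc1`, with the methyl group on that carbon. On either path N9-N7 drops to a single bond, and so does C2-C5.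

The forecaster reasoned that the cyano-bearing aryl ring would make the azide a rather electrophilic dipole. It thought that the filled orbital of the alkene and the empty orbital of the azide would matter most. The forecaster argued that N3 would be the more electrophilic end of the azide. It reasoned that the methyl group on C5 would push electron density onto C2 and that the cyanomethyl group would polarise the double bond further. C2 should engage N3, and C5 should meet N9, which would be the pairing of path 1. The forecaster also thought that the aryl ring would sit closest to the substituent on the carbon bonding to N9. It reasoned that path 1 would put the methyl group there and that path 2 would put the larger cyanomethyl chain there. The forecaster judged that the alkene would be only weakly polarised and that neither bias would be large. The forecaster expected that the two effects would reinforce each other and that path 1 would have the lower barrier by a real gap.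

Energies are given in electronic energy at ωB97M-V/def2-TZVP//B3LYP-D3(BJ)/def2-SVP in the gas phase and a barrier is counted from the separated molecules, unless something else is named. On the direction, the blind forecast that path 1 would have the lower barrier holds: the barrier in electronic energy above the separated molecules at ωB97M-V/def2-TZVP//B3LYP-D3(BJ)/def2-SVP in the gas phase on path 1, 17.7 kcal/mol, is lower than that on path 2, 18.9 kcal/mol. The blind forecast of 1.5 kcal/mol for the gap by which path 1 would lie below the other, both barriers taken in electronic energy above the separated molecules at ωB97M-V/def2-TZVP//B3LYP-D3(BJ)/def2-SVP in the gas phase, came out 0.3 kcal/mol too large, which counts as a hit. Path 1 is favoured over path 2, of the paths computed, and the barrier in electronic energy above the separated molecules at ωB97M-V/def2-TZVP//B3LYP-D3(BJ)/def2-SVP in the gas phase of path 1 lies 1.2 kcal/mol below that of path 2.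

The two saddle points come next. At each one the reacting atoms form a ring of five atoms. The bond orders are of Wiberg's kind, in the IAO basis and the charges are IAO charges, at B3LYP-D3(BJ)/def2-SVP. In the optimised structures, the transition state is early in both paths. The two paths are about the same in the mean share of their change in bond order that the two forming bonds have made, the charge on N9, the charge on N3 and the synchronicity, all at the transition state. The alkene carbons carry -0.10 e on C2 at the transition state of path 2 and -0.12 e on C5. On the rival path they carry -0.08 e on C5 at the transition state of path 1 and -0.14 e on C2.

For the two ring products, the reaction energy in electronic energy between the separate, relaxed molecules of the two sides at ωB97M-V/def2-TZVP//B3LYP-D3(BJ)/def2-SVP in the gas phase on path 2, -32.2 kcal/mol, and that on path 1, -32.9 kcal/mol, are about the same. A second look at the barriers closes the answer: the barrier in electronic energy above the separated molecules at B3LYP-D3(BJ)/def2-SVP in the gas phase on path 1, 11.0 kcal/mol, is lower than that on path 2, 12.1 kcal/mol.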